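`COC(=O)[C:4]1=[C:8](c2ccco2)[N:3](C)[C:5](=[O:2])[C:10]1=[O:6]`

A methyl group on N3, a furyl group on C8 and a methyl ester on C4 stand at the reacting atoms of the step `COC(=O)[C:4]1=[C:8](c2ccco2)[N:3](C)[C:5](=[O:2])[C:10]1=[O:6]>>COC(=O)[C:4](/[C:8](c1ccco1)=[N:3]/C)=[C:10]=[O:6].[C-:5]#[O+:2]`. The step drawn here, read from left to right, is a loss of carbon monoxide from a pyrrole-2,3-dione to an imidoylketene.

What does the ring of the reactant hold? In `COC(=O)[C:4]1=[C:8](c2ccco2)[N:3](C)[C:5](=[O:2])[C:10]1=[O:6]`, five atoms make up the ring: N3, C5, C10, C4 and C8. C5 carries a double bond to O2 and single bonds to N3 and C10. C10 carries a double bond to O6 and single bonds to C5 and C4. These two carbonyl carbons are neighbours in the ring. The ring's one carbon-carbon double bond joins C4 to C8, and N3 has single bonds to C8, C5 and its methyl carbon.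

Which bonds are lost? Two bonds break: N3-C5 and C5-C10. These are the two links that tie C5 to the ring, and the ring opens. C5 departs with O2 as `[C-:5]#[O+:2]`, and C5-O2 rises to a triple bond.

What do the atoms that stay become in `C/[N:3]=[C:8](/[C:4](=[C:10]=[O:6])C(=O)OC)c1ccco1`? N3-C8 rises to a double bond, and this new imine unit carries the methyl group on N3 and the furyl group on C8. C10-C4 rises to a double bond, and C4-C8 drops to a single bond. C10 now has double bonds to both C4 and O6, the new ketene unit, and C4 bears the ester group beside its links to C8 and C10.

On geometries from B3LYP-D3(BJ)/def2-SVP throughout: electronic energies in the gas phase, with barriers from the reactant at its lowest located minimum. 43.8 kcal/mol at M06-2X/def2-TZVP, 43.5 kcal/mol at ωB97M-V/def2-TZVP: this step's barrier moves by -0.3 kcal/mol between the two. For that change the class's median is +0.1 kcal/mol over 84 steps computed alike; eight of ten lie between -0.3 kcal/mol and +0.5 kcal/mol; this step lies at the lower edge of that span. A small median move, +0.1 kcal/mol: on a next step of this class computed alike allow for 0.4 kcal/mol around the barrier at M06-2X/def2-TZVP with the median added: so near the sum came to the barrier at ωB97M-V/def2-TZVP in eight of ten or more of these steps. Held against this step: the sum, 43.9 kcal/mol, lies 0.4 kcal/mol from the barrier at ωB97M-V/def2-TZVP, 43.5 kcal/mol: inside the allowance.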